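What does the step `CC(C)[S@:7](=[O:1])[S:5][CH2:2]Cc1ccccc1>>CC(C)[S:7][OH:1].c1ccc(C[CH:2]=[S:5])cc1` do to its atoms, and what barrier does it carry? In the reactant `CC(C)[S@:7](=[O:1])[S:5][CH2:2]Cc1ccccc1`, S7 carries an isopropyl group, the doubly bonded O1 and S5, and it is a stereocentre as drawn. S5 links S7 to C2, a methylene carbon that bears H2, a second hydrogen and a benzyl group. As drawn, from left to right, this step is a syn elimination of a thiosulfinate over five centres, giving a thiocarbonyl compound and a sulfenic acid. The chain from H2 to O1 runs over C2, S5 and S7, and at the saddle point these reacting atoms form a ring of five atoms. The H2-C2 bond breaks and the H2-O1 bond forms, which passes that hydrogen from carbon to oxygen. The S5-S7 bond breaks as well, which separates the two fragments. C2-S5 rises to a double bond, and S7-O1 drops to a single bond. The sulfenic acid `CC(C)[S:7][OH:1]` has a new hydroxyl group on S7, made of O1 and H2. The thiocarbonyl compound `[S:5]=[CH:2]Cc1ccccc1` has S5 as a terminal sulfur on C2, which now bears the benzyl group and one hydrogen. Counted from the reactant at its lowest located minimum: electronic energies, gas phase, geometries from B3LYP-D3(BJ)/def2-SVP throughout. This step's barrier is 20.3 kcal/mol at B3LYP-D3(BJ)/def2-SVP and 30.7 kcal/mol at ωB97M-V/def2-TZVP: it moves by +10.4 kcal/mol. Computed alike, 96 steps of its class show a median move of +10.6 kcal/mol; between +9.5 kcal/mol and +11.8 kcal/mol fall eight of ten moves: this step lies inside that span. What carries over to a next step computed alike is the barrier at B3LYP-D3(BJ)/def2-SVP plus the class's median, with an allowance of 1.2 kcal/mol, as an estimate of the barrier at ωB97M-V/def2-TZVP: in eight of ten cases or more a counted step stayed within the allowance. Two distances for this step: 10.4 kcal/mol between its barriers at B3LYP-D3(BJ)/def2-SVP and at ωB97M-V/def2-TZVP as they stand, 0.2 kcal/mol once the median is added (30.9 kcal/mol): the latter is within the allowance. The 96 steps counted do not include this step.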